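`COC(=O)[N:5]=[N+:3]=[N-:1].FC(F)(F)OC[C:8]#[CH:4]>>COC(=O)[n:5]1[n:3][n:1][cH:4][c:8]1COC(F)(F)F`

`COC(=O)[N:5]=[N+:3]=[N-:1].FC(F)(F)C[C:8]#[CH:4]>>COC(=O)[n:5]1[n:3][n:1][cH:4][c:8]1CC(F)(F)F`

The two reactions drawn here belong to one class: read from left to right, each is a 1,3-dipolar cycloaddition of an azide to an alkyne.

The azide is the same in both reactions. Its nitrogen chain runs from N5, which carries a methoxycarbonyl group, through the central N3 to the end nitrogen N1. Both alkynes are terminal: C4 carries the hydrogen and C8 carries a methylene group. Two bonds form in both reactions, N5-C8 and N1-C4, and no bond is drawn as breaking. The substituted nitrogen of the azide ends up on the substituted alkyne carbon, and the end nitrogen on the alkyne carbon that bears the hydrogen.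

One group is changed, and it is on the methylene. In the trifluoromethoxy member, the methylene carries a trifluoromethoxy group, joined through its oxygen. In the trifluoromethyl member, the methylene carries a trifluoromethyl group, joined through its carbon. The methylene is next to C8, and the atom that ties the changed group on stands two bonds from C8. The changed group therefore sits on no atom that forms a bond, but on a neighbour of one.

Each product holds a five-membered ring of three nitrogen atoms and two carbon atoms, a triazole. On that ring, N5 keeps the methoxycarbonyl group, C4 keeps its hydrogen, and C8 keeps the methylene with the changed group.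

Two barriers that lie 1.0 kcal/mol or less apart count as too close to call; no structure is optimised anew for either level: the geometries are those of B3LYP-D3(BJ)/def2-SVP; every barrier below is an electronic energy in the gas phase; the zero of both barriers is the separated molecules.

At B3LYP-D3(BJ)/def2-SVP the barrier is 11.7 kcal/mol for the trifluoromethoxy member and 12.7 kcal/mol for the trifluoromethyl member; the gap, 1.0 kcal/mol, is too close to call.

At B3LYP-D3(BJ)/def2-TZVP one finds a barrier of 15.8 kcal/mol for the trifluoromethoxy member and of 17.8 kcal/mol for the trifluoromethyl member: the two lie 2.0 kcal/mol apart, and the trifluoromethoxy member has the lower barrier.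

From B3LYP-D3(BJ)/def2-SVP to B3LYP-D3(BJ)/def2-TZVP the trifluoromethoxy member's barrier moves by +4.1 kcal/mol and the trifluoromethyl member's by +5.1 kcal/mol; taken as the trifluoromethyl member's barrier less the trifluoromethoxy member's, the gap is +1.0 kcal/mol at B3LYP-D3(BJ)/def2-SVP and +2.0 kcal/mol at B3LYP-D3(BJ)/def2-TZVP, a move of 1.0 kcal/mol.

Over 420 counted pairs, made of 327 reactions of this class, 3.9 kcal/mol is the median size of a barrier's move and 0.3 kcal/mol that of a gap's; eight of ten gaps move by 0.7 kcal/mol or less; where the gap is called at B3LYP-D3(BJ)/def2-SVP, in 226 pairs, the order holds at B3LYP-D3(BJ)/def2-TZVP in 183, turns in 1 and is too close to call in 42; this pair is one of those counted.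

As for a further pair of this class, carry the gap over from B3LYP-D3(BJ)/def2-SVP to B3LYP-D3(BJ)/def2-TZVP unchanged and allow 0.7 kcal/mol, which covers eight cases of ten; a single barrier is another matter: its median move, 3.9 kcal/mol, is at least twice the gap's, 0.3 kcal/mol; the 0.7 kcal/mol comes from the spread of the gaps' moves and says nothing of the error of either level.

With 1.0 kcal/mol, the move of this pair's gap lies beyond the allowance of 0.7 kcal/mol; and an order that cannot be called at B3LYP-D3(BJ)/def2-SVP is called at B3LYP-D3(BJ)/def2-TZVP: the lower barrier is the trifluoromethoxy member's.

How often such an estimate holds was counted on some computed cases of the class; for further cases it may hold less often.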